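`CC[N:6]=[N+:5]=[N-:1].C[C:4](C)=[CH2:2]>>CC[N:6]1[N:5]=[N:1][C:4](C)(C)[CH2:2]1`

An azide with an ethyl group meets an alkene whose double bond joins a methylene end to a carbon with two methyl groups. Two bonds form, N6-C2 and N1-C4, and a ring of five atoms is drawn in the product. Is it the central nitrogen of the azide group whose charge changes most on the way to the transition state?

As for the names of the two molecules, partner A is `CC[N:6]=[N+:5]=[N-:1]`, which bears N1, N5 and N6, and partner B is `[CH2:2]=[C:4](C)C`, which bears C2 and C4. In the calculation the reactant end of the path is one complex in which the two partners lie side by side.

Reactant end of the path, transition state, product end: in that order, the labelled atoms' IAO charges, at B3LYP-D3(BJ)/def2-SVP, in e: N6 -0.29, -0.20, -0.11; N5 0.33, 0.18, -0.03; N1 -0.21, -0.19, -0.22; C2 -0.32, -0.26, -0.17; C4 0.05, 0.03, 0.12.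

N5 is the middle nitrogen of the azide group, drawn with a formal positive charge between N6 and N1, and among the labelled atoms N5 has become more negative by 0.15 e on the way to the transition state, more than any other.

The Wiberg bond orders (IAO basis, at B3LYP-D3(BJ)/def2-SVP) of the bonds that change, again at the reactant end of the path, the transition state and the product end: N6-C2 0.00, 0.33, 0.98; N1-C4 0.00, 0.33, 0.95; N6-N5 1.55, 1.43, 1.16; C2-C4 1.91, 1.53, 0.98; N5-N1 2.29, 2.09, 1.80.

The synchronicity at the transition state is 0.99: it is counted only over the bonds that form or break (N6-C2 and N1-C4), not over those that only change their order, and 1 would mean that all of them have gone through the same share of their change in bond order.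

In the mode that belongs to the single imaginary frequency of 409i cm-1 at the transition state, N1-C4 has the largest share of the stretching of the two forming bonds: 56%.

The azide group of partner A and the double bond of partner B both change shape on the way to the ring of five reacting atoms: to reach its shape at the transition state partner A needs 21.9 kcal/mol of electronic energy and partner B 7.9 kcal/mol at B3LYP-D3(BJ)/def2-SVP in the gas phase: the larger part of the distortion is partner A's. Between the azide and the alkene the calculation finds an electronic interaction energy of -14.3 kcal/mol between the two distorted partners at the transition state at B3LYP-D3(BJ)/def2-SVP in the gas phase.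

The Wiberg orders of an atom's own changing bonds, summed at the reactant end of the path, then at the transition state, then at the product end: N5 (N6-N5 and N5-N1): 3.84, 3.52, 2.96, with a value at the transition state that is neither its lowest nor its highest by as much as 0.10.

For the closing of the ring by N6-C2 and N1-C4 the computed climb is a 21.6 kcal/mol barrier in electronic energy above the separated molecules at ωB97M-V/def2-TZVP//B3LYP-D3(BJ)/def2-SVP in the gas phase.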